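Which groups sit on the reacting atoms? Read them off the reaction as drawn: `CC[C:4](C(=[OH+])/[CH:7]=[CH:2]/CC)=[CH2:5]>>CC[C+:4]1C(O)=[CH:7][C@H:2](CC)[CH2:5]1`. As drawn, from left to right, this step is a Nazarov cyclisation. Now take the reactant atom by atom. C4 carries an ethyl group and the central carbon, and its double bond runs to C5, a methylene end with two hydrogens. C2 carries one hydrogen and an ethyl group, and its double bond runs to C7. C7 carries one hydrogen and is joined to that same central carbon. And what is the central carbon? It has no label, and it carries the oxygen, drawn as a protonated carbonyl group: that oxygen has one hydrogen, a double bond to carbon and the positive charge of the cation. So you are looking at a protonated ketone with two alkenyl arms, one ending in C5 and the other in C2.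

Which bonds change? The two arm ends meet: C5-C2 forms. C5-C4 drops to a single bond, and C7-C2 drops to a single bond. How large is the new ring in the product? Count C5, C4, the central carbon, C7 and C2: five atoms. What does each atom bear now? C2 is a stereocentre with its hydrogen and ethyl group, and C5 is a ring methylene. C7 keeps its hydrogen and has a double bond to the central carbon, which now bears a hydroxyl group. C4 keeps its ethyl group and, as drawn, bears the positive charge.

Both barriers are electronic energies in the gas phase, counted from the reactant at its lowest located minimum, on geometries from B3LYP-D3(BJ)/def2-SVP. This step's barrier is 19.4 kcal/mol at B3LYP/def2-SVP and 18.1 kcal/mol at B3LYP-D3(BJ)/def2-SVP: it moves by -1.3 kcal/mol. That move has a median of -1.4 kcal/mol in its class (133 steps computed alike) and runs from -2.2 kcal/mol to -0.6 kcal/mol in eight of ten: this step lies inside that span. What to allow for on a next step of this class computed alike: 0.8 kcal/mol around the barrier at B3LYP/def2-SVP with the class's median added, as in eight of ten or more of these steps. For this step too the sum came within the allowance: 18.0 kcal/mol, 0.1 kcal/mol from its barrier at B3LYP-D3(BJ)/def2-SVP; with nothing added the two barriers lie 1.3 kcal/mol apart; this step is itself among the 133 steps counted.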